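What could the forecaster see, and what was hidden? It saw the drawn reaction `O=C1O[CH2:4][CH2:8][O:1]1>>O=C(O[CH3:4])[O+:1]=[CH-:8]`, the list of bonds that change, and the kind of energy that was asked for. It saw no length, no bond order and no energy from the calculation.

The drawing itself says this much. The reactant `O=C1O[CH2:4][CH2:8][O:1]1` is a ring of five atoms, a cyclic carbonate whose two methylene carbons, C4 and C8, are joined to each other. In the step C8-C4 breaks, so the ring opens. H8 leaves C8, so C8-H8 breaks, and the new bond C4-H8 forms, turning C4 into a methyl carbon. In the product `[CH-:8]=[O+:1]C(=O)O[CH3:4]`, C8 keeps one hydrogen and its link to O1, and the drawing puts a negative formal charge on C8 and a positive one on O1. The three reacting atoms C4, H8 and C8 form a ring of three at the transition state.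

How did the forecaster get from there to a barrier? The forecaster reasoned that the step, read backward, would be the insertion of a divalent carbon into a bond between carbon and hydrogen. It expected that backward step to cost very little. It expected the forward step to demand a great deal of energy, since a bond between two carbons would be given up and C8 would be left with only two partners. The forward barrier should therefore lie just above the energy of reaction, the forecaster concluded. From the same argument it expected a transition state that would look like the product. The forecaster thought that C8-C4 should be stretched a long way, and that H8 should already stand closer to C4 than to C8.

What has to be known before anything else? Whether the path has an intermediate stop at all: the path runs in one stage. Next, where do the three atoms stand at the saddle point? The calculation gives lengths of 1.25 Å for C4-H8 and 1.37 Å for C8-H8 and 2.28 Å for C8-C4 at the transition state. For a scale, the same geometry work has C8-C4 measuring 1.53 Å at the reactant end of the path and C8-H8 measuring 1.10 Å, and it ends with C4-H8 measuring 1.10 Å at the product end of the path.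

Lengths alone do not tell how far a bond has gone, and a second measure is needed. A word on terms: by bond order is meant the Wiberg bond order in the IAO basis, by charge the IAO charge, at B3LYP-D3(BJ)/def2-SVP. By that measure the calculation finds that on average the three forming and breaking bonds stand at 59% of their change in bond order at the transition state, with a synchronicity of 0.96 at the transition state. For the link from C8 to oxygen it gives a bond order of 1.17 for O1-C8 at the transition state.

Now the energies, and with them a convention: unless something else is named, an energy here is an electronic energy at ωB97M-V/def2-TZVP on geometries from B3LYP-D3(BJ)/def2-SVP in the gas phase, and a barrier is counted from the minimum at the reactant end of the path. How high is the saddle point? The calculation gives a barrier of 97.5 kcal/mol in electronic energy above the minimum at the reactant end of the path at ωB97M-V/def2-TZVP//B3LYP-D3(BJ)/def2-SVP in the gas phase. How much of that stays in the product? The calculation gives a reaction energy of 79.4 kcal/mol in electronic energy between the minima at the two ends of the path at ωB97M-V/def2-TZVP//B3LYP-D3(BJ)/def2-SVP in the gas phase. At this level the backward step costs more, and the forward barrier lies further above the energy of reaction, than the forecaster expected. Does the answer hang on the functional? According to the calculation, the same saddle point gives a barrier in electronic energy above the minimum at the reactant end of the path in the gas phase of 94.7 kcal/mol at B3LYP-D3(BJ)/def2-SVP, 98.0 kcal/mol at M06-2X/def2-TZVP and 97.5 kcal/mol at ωB97M-V/def2-TZVP.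

That leaves the guesses, one at a time. On the height: the blind forecast of 89.0 kcal/mol for the barrier in electronic energy above the minimum at the reactant end of the path at ωB97M-V/def2-TZVP//B3LYP-D3(BJ)/def2-SVP in the gas phase came out 8.5 kcal/mol too low. On the migrating hydrogen: the blind forecast of 1.32 Å for C4-H8 at the transition state came out 0.07 Å too long, which counts as a hit. On the opening ring bond: the forecast of 2.20 Å for C8-C4 came out 0.08 Å too short, which counts as a hit. On the place of the saddle point along the path: the blind forecast that the transition state would be late does not hold: the transition state is central.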